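`C[BH-:1](C)[O+:4]=[CH:5]CC1OCCO1`

In the adduct as drawn, B1 carries two methyl groups and H1 and bears the formal negative charge. It is bonded to O4, which bears the formal positive charge and is joined by a double bond to C5. C5 carries one hydrogen and a methylene group, and that methylene group leads to a dioxolane ring. The step is written `C[BH-:1](C)[O+:4]=[CH:5]CC1OCCO1>>C[B:1](C)[O:4][CH2:5]CC1OCCO1`. The step drawn here, read from left to right, is a hydride shift from boron to carbon in the Lewis adduct of a borane and a carbonyl compound. H1-C5 forms, B1-H1 breaks and C5-O4 drops to a single bond.

The forecaster reasoned that O4 bore the positive charge and that C5 was strongly electrophilic. It reasoned that the two methyl groups made boron electron rich enough to deliver the hydride readily. The forecaster judged the chain with the dioxolane ring a spectator. The forecaster reasoned that the hydride and the cationic carbon were already preorganised within the adduct. The forecaster expected the barrier to lie below those of hydride transfers between neutral partners. The forecaster reasoned that a weak boron-hydrogen bond and the carbon-oxygen pi bond would be traded for a strong carbon-hydrogen bond and a very strong boron-oxygen single bond. It expected the charge separation of the adduct to vanish and the step to run downhill.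

The question for this case is what number the word barrier denotes. The level is ωB97M-V/def2-TZVP//B3LYP-D3(BJ)/def2-SVP in the gas phase and the energies are given in electronic energy, unless something else is named; a barrier is counted from the reactant at its lowest located minimum. The saddle point stands at a barrier of 10.8 kcal/mol in electronic energy above the reactant at its lowest located minimum at ωB97M-V/def2-TZVP//B3LYP-D3(BJ)/def2-SVP in the gas phase. The blind forecast of 8.0 kcal/mol for the barrier in electronic energy above the reactant at its lowest located minimum at ωB97M-V/def2-TZVP//B3LYP-D3(BJ)/def2-SVP in the gas phase lies 2.8 kcal/mol under the calculated value.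

Where the count starts is the first choice to examine. The path's own starting point carries a barrier of 10.8 kcal/mol in electronic energy above the minimum at the reactant end of the path at ωB97M-V/def2-TZVP//B3LYP-D3(BJ)/def2-SVP in the gas phase.

The level of theory is the next choice. The barrier in electronic energy above the reactant at its lowest located minimum in the gas phase, always with the saddle point and the minima on both sides as optimised at B3LYP-D3(BJ)/def2-SVP, comes to 11.5 kcal/mol at B3LYP-D3(BJ)/def2-SVP, 11.6 kcal/mol at M06-2X/6-31G(d), 10.7 kcal/mol at ωB97X-D/6-311+G(d,p) and 10.8 kcal/mol at ωB97M-V/def2-TZVP. Two of these values can also be read as shifts. Set against B3LYP-D3(BJ)/def2-SVP, M06-2X/6-31G(d)//B3LYP-D3(BJ)/def2-SVP moves the barrier, counted from the reactant at its lowest located minimum, by 0.1 kcal/mol, which counts as about the same, both in electronic energy in the gas phase. In the same way, set against B3LYP-D3(BJ)/def2-SVP, ωB97X-D/6-311+G(d,p)//B3LYP-D3(BJ)/def2-SVP moves the barrier, counted from the reactant at its lowest located minimum, by 0.8 kcal/mol, which counts as about the same, both in electronic energy in the gas phase.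

Continuum solvent models come last. Going from the gas phase to a conductor-like polarizable continuum model of toluene at B3LYP-D3(BJ)/def2-SVP, in electronic energy, raises the barrier, counted from the reactant at its lowest located minimum, by 1.5 kcal/mol. Likewise, going from the gas phase to the SMD (solvation model based on density) continuum model of toluene at B3LYP-D3(BJ)/def2-SVP, in electronic energy, raises the barrier, counted from the reactant at its lowest located minimum, by 1.6 kcal/mol. Next, going from the gas phase to a conductor-like polarizable continuum model of acetonitrile at B3LYP-D3(BJ)/def2-SVP, in electronic energy, raises the barrier, counted from the reactant at its lowest located minimum, by 2.7 kcal/mol. Finally, going from the gas phase to the SMD (solvation model based on density) continuum model of acetonitrile at B3LYP-D3(BJ)/def2-SVP, in electronic energy, raises the barrier, counted from the reactant at its lowest located minimum, by 3.4 kcal/mol.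

There remains where the step leads. The step has a reaction energy of -46.7 kcal/mol in electronic energy between the minima at the two ends of the path at ωB97M-V/def2-TZVP//B3LYP-D3(BJ)/def2-SVP in the gas phase. The path shows a reaction energy of -46.7 kcal/mol in electronic energy between the minima at the two ends of the path at B3LYP-D3(BJ)/def2-SVP in the gas phase. The calculation adds a reaction energy of -47.0 kcal/mol in electronic energy between the separate, relaxed molecules of the two sides at ωB97M-V/def2-TZVP//B3LYP-D3(BJ)/def2-SVP in the gas phase. The blind forecast of -45.0 kcal/mol for the reaction energy in electronic energy between the separate, relaxed molecules of the two sides at ωB97M-V/def2-TZVP//B3LYP-D3(BJ)/def2-SVP in the gas phase lies 2.0 kcal/mol over the calculated value and counts as a hit.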